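`C[C:4](=[O:8])/[C:2](O)=[C:9](/C)N`

In the reactant, C4 bears a methyl group and a doubly bonded oxygen, O8; its neighbour C2 bears a hydroxyl group; and C9, doubly bonded to C2, bears a methyl group and an amino group. The reaction as drawn is `C[C:4](=[O:8])/[C:2](O)=[C:9](/C)N>>C[C:4]1=[C:2](O)[C:9](C)(N)[O:8]1`. In this step a carbon-oxygen bond forms, a carbon-carbon single bond becomes a double bond, a carbon-carbon double bond becomes a single bond and a carbon-oxygen double bond becomes a single bond; the steps of its class, steps that start from one molecule, taken from a public data set and computed anew, all share this pattern of bonds between the same elements. For the class it counts which bonds change and which of them share an atom, nothing else in the molecule; no member has more than 8 non-hydrogen atoms. The four reacting atoms form an open chain in the reactant, O8, C4, C2, C9, with a double bond at each end and the C2-C4 single bond between them. O8 and C9, the two ends of that chain, are joined in this step: the C9-O8 bond forms, and it links the carbonyl oxygen to the carbon that bears the amino group. The C2-C9 bond drops to a single bond, the C2-C4 bond rises to a double bond, and the C4-O8 bond drops to a single bond. At the saddle point the reacting atoms form a ring of four atoms. The product holds a four-membered ring of one oxygen and three carbons, in which O8 bears C4 and C9 and the double bond lies between C2 and C4; C9 now carries four single bonds, to O8, C2, the methyl group and the amino group. Both barriers count from the minimum at the reactant end of the path, at B3LYP-D3(BJ)/def2-SVP in the gas phase, with geometries and harmonic frequencies of that level; in this class one molecule passes through the saddle point. A barrier with zero-point energy is the electronic barrier plus the change in the energy that vibrations retain at absolute zero. This step's barrier goes from 48.8 kcal/mol in electronic energy to 48.1 kcal/mol with zero-point energy: by -0.7 kcal/mol. Four in five of 108 counted steps of the class show a correction from -1.6 kcal/mol to -0.3 kcal/mol, median -0.9 kcal/mol; this step's correction lies inside that range. Taking 0.9 kcal/mol off the electronic barrier of each of these steps gave the one with zero-point energy to within 0.7 kcal/mol in at least four cases in five: the margin to keep. On this step the rule predicts 47.9 kcal/mol, the calculation finds 48.1 kcal/mol, 0.2 kcal/mol away, inside the margin.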